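The question is which bonds change in the step `C[C:6](=O)[N:4](C)[CH:3](C)CO>>C/[N:4]=[C:3](\C)CO.C[CH:6]=O`, and what barrier this step has in two kinds of calculation on one set of geometries.

In the reactant, the tertiary amide `C[C:6](=O)[N:4](C)[CH:3](C)CO`, C3 bears a methyl group, a hydroxymethyl group, the hydrogen H3 and the nitrogen N4, four different groups, drawn with no configuration. N4 bears C3, a methyl group and the acetyl carbon C6. C6 bears a methyl group and a carbonyl oxygen. Steps of two public data sets, computed anew, with the same pattern of forming, breaking and order-changing bonds between the same elements make up its class.

One molecule goes in and two come out, and neither the reactant nor a product holds a ring as drawn. The bond that parts the two fragments is the amide bond: N4-C6 breaks, and the acetyl group leaves N4. The acetyl carbon C6 takes H3 in place of N4: the C6-H3 bond forms. H3 comes from C3, where the C3-H3 bond breaks. Two bonds break and one forms, and N4 lies between the two carbon atoms that exchange H3. At the saddle point the reacting atoms C3, N4, C6 and H3 form a ring of four atoms. The three methyl groups and the hydroxymethyl group take part in none of these changes, and the carbonyl oxygen stays on C6.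

The C3-N4 bond rises to a double bond, and this is what is new in the imine `C/[N:4]=[C:3](\C)CO`: C3 now bears three groups, with N4 joined to it by that double bond. The other product is acetaldehyde `C[CH:6]=O`, in which C6 now bears the former H3.

Barriers from the minimum at the reactant end of the path, in electronic energy, in the gas phase, on geometries optimised at B3LYP-D3(BJ)/def2-SVP. This step's barrier is 77.9 kcal/mol at B3LYP/def2-SVP and 77.8 kcal/mol at B3LYP-D3(BJ)/def2-SVP: it moves by -0.1 kcal/mol. Among the 86 steps of its class computed alike the median move is -0.3 kcal/mol; between -0.7 kcal/mol and +0.2 kcal/mol lie eight of ten: this step lies inside that span. A small median move, -0.3 kcal/mol: what counts on a next step of this class computed alike is the allowance, 0.5 kcal/mol around the barrier at B3LYP/def2-SVP with the median added: it held in eight of ten or more of these steps. This step's own sum, 77.6 kcal/mol, misses its barrier at B3LYP-D3(BJ)/def2-SVP by 0.2 kcal/mol: within the allowance; without the median added the miss is 0.1 kcal/mol; this step is itself among the 86 steps counted.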